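The question is which bonds change in `FC(F)(F)/[C:6](=[CH:1]/[CH:2]=[CH2:4])[CH:8]=[CH2:3]>>FC(F)(F)[C:6]1=[CH:8][CH2:3][CH2:4][CH:2]=[CH:1]1` and how high the barrier of this step stands.

The trifluoromethyl group is bonded to C6, an interior carbon of the chain, and every other carbon of the chain bears hydrogen alone besides its carbon neighbours. C6 has two carbon neighbours in the chain. One is C8, which carries one hydrogen and is doubly bonded to the methylene end C3. The other is C1, doubly bonded to C6 and singly bonded to C2, and C2 is doubly bonded to the second methylene end, C4. Read along the chain, the six carbons run C3, C8, C6, C1, C2, C4: three double bonds, C8-C3, C1-C6 and C4-C2, alternate with two single bonds, C6-C8 and C2-C1. As drawn, C2 and C8 stand on the same side of the double bond C1-C6, so the two arms that end in methylene groups are cis to each other. The trifluoromethyl group stands two bonds from C3 and three bonds from C4.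

The product is a six-membered ring, made of C6, C8, C3, C4, C2 and C1 in that order, and the trifluoromethyl group stays on C6. To get there, C4-C3 forms, the one new bond of the step, and no bond breaks. C8-C3 drops to a single bond. C1-C6 drops to a single bond. C4-C2 drops to a single bond. C2-C1 rises to a double bond, and C6-C8 rises to a double bond. The product holds two double bonds, C2-C1 and C6-C8, joined through C1-C6, and C3 and C4 are ring methylene groups. No hydrogen moves in this step. The height of this ring closure is the remaining question.

Each number in a solvent rests on single points at the gas-phase geometries, in electronic energy at B3LYP-D3(BJ)/def2-SVP, and is set against the gas phase; the barrier is counted from the minimum at the reactant end of the path; up to 0.5 kcal/mol counts as about the same. The calculation finds a barrier of 19.2 kcal/mol in the gas phase. For acetonitrile, the conductor-like model lowers the barrier by 0.4 kcal/mol; SMD lowers it by 0.9 kcal/mol: the first counts as about the same as in the gas phase. For toluene, the conductor-like model lowers the barrier by 0.2 kcal/mol; SMD lowers it by 0.6 kcal/mol: the first counts as about the same as in the gas phase. In the conductor-like model the barrier comes out about the same in acetonitrile and in toluene: 0.2 kcal/mol apart. The charges are IAO charges. The labelled atoms are the six chain carbons as drawn, C3, C8, C6, C1, C2 and C4, and at them C4-C3 forms, C2-C1 and C6-C8 gain double-bond character, and C8-C3, C1-C6 and C4-C2 each drop to a single bond. Signs aside, the labelled atoms bear about as much charge at the transition state as at the reactant end of the path. In every 100 steps computed alike whose labelled atoms bear about as much charge, signs aside, at the transition state, acetonitrile in the conductor-like model lowers the barrier in 51, raises it in 16 and leaves it about the same in 33: this step belongs to the 33 with about the same barrier; in SMD acetonitrile lowers this step's barrier.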